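In `CC(C)C[C:9](=[CH2:5])[CH2:3][O:4][C:8]#[N:2]>>CC(C)C[C:9]([CH2:5][N:2]=[C:8]=[O:4])=[CH2:3]`, the bond N2-C5 has to be made and the bond O4-C3 has to be broken. The step drawn here, read from left to right, is a [3,3]-sigmatropic rearrangement of an allylic cyanate or thiocyanate to an isocyanate or isothiocyanate. The reactant, `[CH2:5]=[C:9]([CH2:3][O:4][C:8]#[N:2])CC(C)C`, is an allylic cyanate: O4 carries the cyano group, in which C8 is triple-bonded to N2, and on its other side O4 is joined to the methylene carbon C3. C3 is bonded to C9, and C9 is double-bonded to the terminal methylene carbon C5. An isobutyl group sits on C9, the middle carbon of this allyl unit, while C3 and C5 each bear two hydrogens and no further substituent. The product, `[CH2:3]=[C:9]([CH2:5][N:2]=[C:8]=[O:4])CC(C)C`, is an allylic isocyanate: N2 stands on C5 and links it to C8, and O4 is a terminal atom on C8. In the heteroatom chain, C8-O4 rises to a double bond and N2-C8 drops to a double bond. In the carbon chain, C3-C9 rises to a double bond and C9-C5 drops to a single bond, and C3 is the terminal methylene carbon of the product. By reaction energy is meant the difference between the reactant and the product, each at its lowest located minimum; electronic energies in the gas phase are used throughout; one set of geometries, optimised at B3LYP-D3(BJ)/def2-SVP, serves both levels. At B3LYP-D3(BJ)/def2-SVP this step's reaction energy is -30.2 kcal/mol; at ωB97M-V/def2-TZVP it is -26.7 kcal/mol: the reaction energy shifts by +3.5 kcal/mol. For this class (378 counted steps), shifts run from +2.3 kcal/mol to +8.8 kcal/mol in eight cases of ten, with a median of +5.6 kcal/mol; this step, one of those counted, lies inside that span. With a further step of this class in hand, the estimate of the reaction energy at ωB97M-V/def2-TZVP is the value at B3LYP-D3(BJ)/def2-SVP plus 5.6 kcal/mol, give or take 3.3 kcal/mol, as far as that span reaches from the median; the margin tells how well the one level can stand in for the other in this class, not how accurate either is. On this step: -30.2 kcal/mol plus 5.6 kcal/mol gives -24.6 kcal/mol; the value computed at ωB97M-V/def2-TZVP is -26.7 kcal/mol; the two values lie 2.1 kcal/mol apart, inside the margin.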